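`O=[C:5]1[CH:4]=[C:3](c2ccccn2)[C@@H:2]1F`

The bonds to account for: C5-C2 breaks, and no new bond forms between atoms that were apart. C5-C4 rises to a double bond, C3-C2 rises to a double bond, and C4-C3 drops to a single bond. Those are all the changes, and each of them lies inside one ring.

Now the molecule. The reactant is `O=[C:5]1[CH:4]=[C:3](c2ccccn2)[C@@H:2]1F`, a ketone in a four-membered carbon ring. Going round that ring: C5 carries the carbonyl oxygen and is bonded to C4 and C2. C4 carries one hydrogen and is joined by the ring double bond to C3. C3 carries a pyridine ring, attached through the carbon next to the pyridine nitrogen, and is bonded to C2. C2 carries one hydrogen and the fluorine, and is bonded to C5. Its four substituents are all different, and the drawing fixes its configuration.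

So the fluorine stands on one end of the bond that is lost, and the pyridine ring stands on the ring atom next to that end. The atoms of the pyridine ring appear nowhere among the changes.

The product is `O=[C:5]=[CH:4]/[C:3](c1ccccn1)=[CH:2]/F`, an open chain with the four-membered ring gone and the pyridine ring intact. Read along the chain, the order is oxygen, C5, C4, C3, C2. The oxygen stays on C5, now at one end of the chain. C4 keeps its hydrogen. C3 keeps the pyridine ring as its substituent. C2 keeps its hydrogen and its fluorine and stands at the other end of the chain. The stereocentre at C2 is gone, and the double bond at that end is drawn with a defined geometry.

The whole reaction in one line: `O=[C:5]1[CH:4]=[C:3](c2ccccn2)[C@@H:2]1F>>O=[C:5]=[CH:4]/[C:3](c1ccccn1)=[CH:2]/F`.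

A card of this reaction's class is counted over 30 reactions that we have computed ourselves, each with a path that joins its two ends; each is, as drawn, an electrocyclic ring opening of a cyclobutenone to a vinylketene; all of them are computed here along the path that forms the new stereogenic double bond in the (Z) form, and start from a 4-fluorocyclobutenone with a group at position 3. The level is ωB97M-V/def2-TZVP//B3LYP-D3(BJ)/def2-SVP in the gas phase, the energies are electronic, and a barrier counts from the minimum at the reactant end of the path. From 24.6 kcal/mol to 38.5 kcal/mol run the middle eight tenths of the card's barriers; the median of all is 26.0 kcal/mol. How far such an estimate carries, the members show: left out in turn and given the median of the others, they are missed by 3.0 kcal/mol on the mean; for 77% of them the estimate lies within two kcal/mol. The card's estimate for this reaction, made without it, comes to 26.0 kcal/mol. Calculated, the barrier is 26.0 kcal/mol. This barrier lies inside the span in which eight of ten of the card's barriers lie. The estimate came out exactly right, to the tenth; the card's mean error is 3.0 kcal/mol. At the saddle point, for C5-C2 the card's middle eight tenths run from 2.07 Å to 2.12 Å, the card's estimate is 2.10 Å, the calculated length 2.10 Å. Judged by how far the bond changes have come, the transition state is central.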